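`C1C[C:6](C2CC2)([C:1](=[O:4])[N-:5][Br:3])C1`

I have to make C6-N5 and break C6-C1 and N5-Br3, all in `C1C[C:6](C2CC2)([C:1](=[O:4])[N-:5][Br:3])C1>>C1C[C:6](C2CC2)([N:5]=[C:1]=[O:4])C1.[Br-:3]`. As drawn, from left to right, this step is a Hofmann rearrangement of an N-haloamide anion to an isocyanate and a halide ion. I read the anion atom by atom. N5 carries the negative charge and holds Br3. C1 sits between N5 and O4 and stays bonded to both. C6 is the ring carbon that holds C1 and also the cyclopropyl group. The ring itself has four carbons. So C6 has to move from C1 onto N5, and Br3 leaves as a bromide ion. C1-N5 rises to a double bond, and the chain N5, C1, O4 becomes the isocyanate. I treat this as one step with one saddle point.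

Now the word barrier. One molecule goes in, so I have no pair of partners and no complex to count from. How high is the saddle point above the reactant? Does that number stay put when the zero moves? How far does it shift when the level changes on the same geometries?

I commit to a convention before I quote anything: the setting, unless another is named: electronic energy, ωB97M-V/def2-TZVP//B3LYP-D3(BJ)/ma-def2-SVP (with p functions on hydrogen), a conductor-like polarizable continuum model of water, with a barrier measured from the reactant at its lowest located minimum; the geometries were optimised in that medium too. On that count the step faces a 17.4 kcal/mol barrier above the reactant at its lowest located minimum, in electronic energy at ωB97M-V/def2-TZVP//B3LYP-D3(BJ)/ma-def2-SVP (with p functions on hydrogen) in a conductor-like polarizable continuum model of water.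

Next I take the other starting point, the minimum at the reactant end of the path. The count from that minimum gives a 17.4 kcal/mol barrier above the minimum at the reactant end of the path, in electronic energy at ωB97M-V/def2-TZVP//B3LYP-D3(BJ)/ma-def2-SVP (with p functions on hydrogen) in a conductor-like polarizable continuum model of water.

Now I keep the structures and change the level of theory. Level after level on the same structures (the saddle point and the minima on both sides, from B3LYP-D3(BJ)/ma-def2-SVP (with p functions on hydrogen)), the barrier in electronic energy above the reactant at its lowest located minimum in a conductor-like polarizable continuum model of water reads 12.6 kcal/mol at B3LYP-D3(BJ)/ma-def2-SVP (with p functions on hydrogen), 11.4 kcal/mol at B3LYP-D3(BJ)/def2-TZVP, 16.8 kcal/mol at ωB97X-D/def2-TZVP and 17.4 kcal/mol at ωB97M-V/def2-TZVP.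

Last comes where the step leads. The step has a reaction energy of -44.0 kcal/mol between the minima at the two ends of the path, in electronic energy at ωB97M-V/def2-TZVP//B3LYP-D3(BJ)/ma-def2-SVP (with p functions on hydrogen) in a conductor-like polarizable continuum model of water. The same path has a reaction energy of -46.8 kcal/mol between the minima at the two ends of the path, in electronic energy at B3LYP-D3(BJ)/ma-def2-SVP (with p functions on hydrogen) in a conductor-like polarizable continuum model of water.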